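A: Start with the bridge in `C[C:5]1=[C:10](C(F)(F)F)[C@H:1]2[C:9](=O)[O:11][C@@H:6]1[C:7](C(F)(F)F)=[CH:2]2>>O=[C:9]=[O:11].C[c:5]1[cH:6][c:7](C(F)(F)F)[cH:2][cH:1][c:10]1C(F)(F)F`. C1 carries the carbonyl carbon C9, C6 carries the ring oxygen O11, and C9 is joined to O11, so an ester group spans C1 and C6. C10, next to C1, bears a trifluoromethyl group. C7, next to C6, bears another, and C5, also next to C6, bears a methyl group.

B: And what has to go?

A: C1-C9 and C6-O11 break, which frees C9 and O11 as carbon dioxide and leaves the six-membered ring of C1, C2, C7, C6, C5 and C10 as a benzene ring. The step drawn here, read from left to right, is a retro-Diels-Alder loss of carbon dioxide from the bicyclic adduct of a 2-pyrone and an alkyne.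

B: What would one have expected from the structures alone?

A: The forecaster reasoned that C6-O11 was polarized and should lengthen first. It expected C1-C9 to follow as C9 became the central carbon of carbon dioxide. It reasoned that a benzene ring plus so stable a small molecule would give a very large driving force, so the transition state should come early. The forecaster reasoned that the same driving force should keep the barrier down. It expected one transition state and no intermediate, which would mean a path in one stage.

B: Take the path from the reactant end, then.

A: The level is B3LYP-D3(BJ)/def2-SVP in the gas phase and the energies are given in electronic energy, unless something else is named; a barrier is counted from the minimum at the reactant end of the path. By bond order is meant the Wiberg bond order in the IAO basis. Watch C1-C9 and C6-O11: at 3% of the stretch of the path in which the bonds change the electronic energy at B3LYP-D3(BJ)/def2-SVP in the gas phase is 6.3 kcal/mol above the minimum at the reactant end of the path, with C1-C9 at 1.58 Å (bond order 0.86), C6-O11 at 1.57 Å (0.83).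

B: Where does the transition state lie?

A: The transition state lies at 37% of the stretch of the path in which the bonds change. As for its character, the blind forecast that the transition state would be early does not hold: the two breaking bonds have made 41% of their change in bond order at the transition state, on average: by that measure (under 40% early, over 60% late) it is central; where it lies on the way, in per cent of the stretch, is another measure.

B: Do C1-C9 and C6-O11 change together or one after the other?

A: At the transition state, C6-O11 is further along than C1-C9. C6-O11 is half changed at 38% of the stretch of the path in which the bonds change, and C1-C9 is half changed at 49% of that stretch. Their sequence: the blind forecast that C6-O11 would change before C1-C9 along the path has the numbers leaning its way: they put C6-O11 ahead, though not by enough on every measure for a firm call. The forecast that the path would run in one stage holds: along the path the bonds change in one stage.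

B: How high is the pass?

A: The calculation gives a 22.7 kcal/mol barrier in electronic energy above the minimum at the reactant end of the path at ωB97M-V/def2-TZVP//B3LYP-D3(BJ)/def2-SVP in the gas phase. Beside it stands an 18.0 kcal/mol barrier in electronic energy above the minimum at the reactant end of the path at B3LYP-D3(BJ)/def2-SVP in the gas phase. The blind forecast of 25.0 kcal/mol for the barrier in electronic energy above the minimum at the reactant end of the path at B3LYP-D3(BJ)/def2-SVP in the gas phase lies 7.0 kcal/mol over the calculated value.

B: Past the transition state, what do C1-C9 and C6-O11 look like?

A: At 77% of the stretch of the path in which the bonds change the electronic energy at B3LYP-D3(BJ)/def2-SVP in the gas phase is 4.6 kcal/mol below the minimum at the reactant end of the path, with C1-C9 at 2.18 Å (bond order 0.17), C6-O11 at 2.19 Å (0.08). At 77% of that stretch the path is not yet at its end: the energy there lies 46.9 kcal/mol above the minimum at the product end of the path. The whole step comes to a reaction energy of -51.5 kcal/mol in electronic energy between the minima at the two ends of the path at B3LYP-D3(BJ)/def2-SVP in the gas phase.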